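Start from the structures as drawn: `CC/[N:2]=[C:7](\C)[N:3](C)[C:6](C)=O>>CC[N:2](/[C:7](C)=[N:3]/C)[C:6](C)=O`. On the left, N2 carries an ethyl group and is double-bonded to C7. C7 carries a methyl group and is joined to N3, which holds a methyl group and the acetyl carbon C6. On the right, the acetyl carbon stands on N2 beside the ethyl group, and N3 keeps its methyl group and its link to C7.

As drawn, from left to right, this step is a 1,3-shift of an acyl group between the two nitrogens of an amidine.

What must change can be read off as well: C6-N2 forms and C6-N3 breaks, N3-C7 rises to a double bond and C7-N2 drops to a single bond.

What would such a shift cost? The forecaster pictured C6 bridging N2 and N3 in the transition state. The carbonyl carbon should become roughly tetrahedral there, and the carbonyl oxygen should carry extra negative charge. The lone pair of N2 would act as the nucleophile. Small angles at the nitrogens and at C7 should cost energy, and the loss of amide conjugation should add to that cost. The forecaster judged these two costs to be what would fix the barrier.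

As for the end of the step, the forecaster reasoned that reactant and product were the same kind of molecule. Ethyl and methyl would merely swap roles. The step should then be close to thermoneutral and marginally downhill.

Each of these claims needs a number. What follows is electronic energy at ωB97M-V/def2-TZVP on geometries from B3LYP-D3(BJ)/def2-SVP in the gas phase wherever nothing else is named, with each barrier counted from the reactant at its lowest located minimum.

How high is the saddle point, then? The calculation finds a barrier in electronic energy above the reactant at its lowest located minimum at ωB97M-V/def2-TZVP//B3LYP-D3(BJ)/def2-SVP in the gas phase that comes to 31.1 kcal/mol. The blind forecast of 27.0 kcal/mol for the barrier in electronic energy above the reactant at its lowest located minimum at ωB97M-V/def2-TZVP//B3LYP-D3(BJ)/def2-SVP in the gas phase lies 4.1 kcal/mol under the calculated value.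

Does that height hang on the starting point? A second zero is available. The same saddle point carries a barrier in electronic energy above the minimum at the reactant end of the path at ωB97M-V/def2-TZVP//B3LYP-D3(BJ)/def2-SVP in the gas phase that comes to 30.1 kcal/mol.

Does it hang on the method? On the geometries optimised at B3LYP-D3(BJ)/def2-SVP, the saddle point's and those of the minima on both sides, the barrier in electronic energy above the reactant at its lowest located minimum in the gas phase comes to 30.3 kcal/mol at B3LYP-D3(BJ)/def2-SVP, 30.9 kcal/mol at B3LYP/6-31G(d), 32.8 kcal/mol at M06-2X/6-311+G(d,p) and 31.1 kcal/mol at ωB97M-V/def2-TZVP. What does each change of level do to the height? In electronic energy in the gas phase, the change from B3LYP-D3(BJ)/def2-SVP to B3LYP/6-31G(d)//B3LYP-D3(BJ)/def2-SVP moves the barrier, counted from the reactant at its lowest located minimum, by 0.6 kcal/mol, which counts as about the same. In the same comparison, in electronic energy in the gas phase, the change from B3LYP-D3(BJ)/def2-SVP to M06-2X/6-311+G(d,p)//B3LYP-D3(BJ)/def2-SVP raises the barrier, counted from the reactant at its lowest located minimum, by 2.5 kcal/mol.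

The medium remains to be checked, with two continuum models for each of two solvents. Going from the gas phase to a conductor-like polarizable continuum model of acetonitrile at B3LYP-D3(BJ)/def2-SVP, in electronic energy, lowers the barrier, counted from the reactant at its lowest located minimum, by 4.0 kcal/mol. Next, going from the gas phase to the SMD (solvation model based on density) continuum model of acetonitrile at B3LYP-D3(BJ)/def2-SVP, in electronic energy, lowers the barrier, counted from the reactant at its lowest located minimum, by 3.4 kcal/mol. Turning to the second solvent, going from the gas phase to a conductor-like polarizable continuum model of toluene at B3LYP-D3(BJ)/def2-SVP, in electronic energy, lowers the barrier, counted from the reactant at its lowest located minimum, by 2.1 kcal/mol. Last, going from the gas phase to the SMD (solvation model based on density) continuum model of toluene at B3LYP-D3(BJ)/def2-SVP, in electronic energy, lowers the barrier, counted from the reactant at its lowest located minimum, by 1.8 kcal/mol.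

Where does the step lead? The path closes with a -0.5 kcal/mol reaction energy in electronic energy between the minima at the two ends of the path at ωB97M-V/def2-TZVP//B3LYP-D3(BJ)/def2-SVP in the gas phase. The step also shows a -0.4 kcal/mol reaction energy in electronic energy between the minima at the two ends of the path at B3LYP-D3(BJ)/def2-SVP in the gas phase. The two sides have a -1.2 kcal/mol reaction energy in electronic energy between the separate, relaxed molecules of the two sides at ωB97M-V/def2-TZVP//B3LYP-D3(BJ)/def2-SVP in the gas phase. The blind forecast of -0.5 kcal/mol for the reaction energy in electronic energy between the separate, relaxed molecules of the two sides at ωB97M-V/def2-TZVP//B3LYP-D3(BJ)/def2-SVP in the gas phase lies 0.7 kcal/mol over the calculated value and counts as a hit.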